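The question is how high the barrier of the step below stands at each of five levels of theory, and how far each value lies from that of the level at which the structures were optimised.

In `C[C:6]#[N+:4][CH-:9]/[CH:1]=[C:3](/c1cc(F)cc(F)c1)[CH3:10]>>C/[CH:6]=[N:4]/[CH:9]=[CH:1]\[C:3](c1cc(F)cc(F)c1)=[CH2:10]`, C10 is a methyl carbon on C3, and C3 also bears a phenyl ring with two fluorine atoms. C3 shares a double bond with C1, and C1 is joined to C9. C9 carries the formal negative charge and stands on N4, which carries the formal positive charge. N4 is triple-bonded to C6, and C6 bears the other methyl group. H10 starts on C10 and ends on C6, so the H10-C10 bond breaks and the H10-C6 bond forms. In the same step, C10-C3 rises to a double bond, C3-C1 drops to a single bond, C1-C9 rises to a double bond and N4-C6 drops to a double bond. As drawn, from left to right, this step is a [1,6] shift of hydrogen from a methyl group, cis to the dipole on the far carbon of the vinyl group, to the nitrile carbon of a C-vinyl nitrile ylide, giving a 2-azatriene.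

The saddle point and the minima on both sides were optimised at B3LYP-D3(BJ)/def2-SVP in gas phase, and each other level is a single point on those structures. What barrier does each level give, and what reaction energy? Unless something else is named, an energy here is an electronic energy at B3LYP-D3(BJ)/def2-SVP in the gas phase and a barrier is counted from the reactant at its lowest located minimum.

The level of the optimisation gives the step a 12.8 kcal/mol barrier in electronic energy above the reactant at its lowest located minimum at B3LYP-D3(BJ)/def2-SVP in the gas phase. The first single point keeps the functional of the optimisation on a second basis set and yields a 13.8 kcal/mol barrier in electronic energy above the reactant at its lowest located minimum at B3LYP-D3(BJ)/def2-TZVP//B3LYP-D3(BJ)/def2-SVP in the gas phase. A second functional enters next, on two basis sets, and its first single point yields a 13.8 kcal/mol barrier in electronic energy above the reactant at its lowest located minimum at M06-2X/6-31G(d)//B3LYP-D3(BJ)/def2-SVP in the gas phase. Its second basis set comes out with a 15.5 kcal/mol barrier in electronic energy above the reactant at its lowest located minimum at M06-2X/def2-TZVP//B3LYP-D3(BJ)/def2-SVP in the gas phase. The third functional, on one basis set, gives the step a 13.6 kcal/mol barrier in electronic energy above the reactant at its lowest located minimum at ωB97X-D/def2-TZVP//B3LYP-D3(BJ)/def2-SVP in the gas phase.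

Now the reaction energies, in the same order of levels. The optimisation level gives a -18.4 kcal/mol reaction energy in electronic energy between the reactant and the product, each at its lowest located minimum at B3LYP-D3(BJ)/def2-SVP in the gas phase. The first single point yields a -19.8 kcal/mol reaction energy in electronic energy between the reactant and the product, each at its lowest located minimum at B3LYP-D3(BJ)/def2-TZVP//B3LYP-D3(BJ)/def2-SVP in the gas phase. The second functional has a -22.4 kcal/mol reaction energy in electronic energy between the reactant and the product, each at its lowest located minimum at M06-2X/6-31G(d)//B3LYP-D3(BJ)/def2-SVP in the gas phase on its first basis set. On its second basis set it has a -22.0 kcal/mol reaction energy in electronic energy between the reactant and the product, each at its lowest located minimum at M06-2X/def2-TZVP//B3LYP-D3(BJ)/def2-SVP in the gas phase. The third functional closes the series with a -22.7 kcal/mol reaction energy in electronic energy between the reactant and the product, each at its lowest located minimum at ωB97X-D/def2-TZVP//B3LYP-D3(BJ)/def2-SVP in the gas phase.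

How far does each barrier on the second basis set lie from the barrier at the level of the optimisation? For the functional of the optimisation, with B3LYP-D3(BJ)/def2-SVP as the reference, B3LYP-D3(BJ)/def2-TZVP//B3LYP-D3(BJ)/def2-SVP moves the barrier, counted from the reactant at its lowest located minimum, by no more than 1.0 kcal/mol, in electronic energy in the gas phase: the two values count as about the same. For the second functional, with B3LYP-D3(BJ)/def2-SVP as the reference, M06-2X/def2-TZVP//B3LYP-D3(BJ)/def2-SVP gives a barrier, counted from the reactant at its lowest located minimum, that is 2.7 kcal/mol higher, in electronic energy in the gas phase. For the third functional, with B3LYP-D3(BJ)/def2-SVP as the reference, ωB97X-D/def2-TZVP//B3LYP-D3(BJ)/def2-SVP moves the barrier, counted from the reactant at its lowest located minimum, by no more than 0.8 kcal/mol, in electronic energy in the gas phase: the two values count as about the same.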